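`C[S@@:7](=O)[O:1][CH2:8][C:4](c1cccc(F)c1)=[CH2:9]`

In the reactant, the sulfur S7 carries a methyl group and a doubly bound oxygen, and its single bond to O1 links it to the methylene carbon C8. C8 is attached to C4, which bears a meta-fluorophenyl ring and a double bond to the terminal methylene carbon C9; apart from these bonds, C8 and C9 carry only hydrogens. The reaction as drawn is `C[S@@:7](=O)[O:1][CH2:8][C:4](c1cccc(F)c1)=[CH2:9]>>C[S@:7](=O)([CH2:9][C:4](c1cccc(F)c1)=[CH2:8])=[O:1]`. The step drawn here, read from left to right, is a [2,3] rearrangement of an allyl sulfinate to an allyl sulfone. Two bonds are made or broken at the ends of the allyl unit: C9-S7 forms and C8-O1 breaks. The O1-S7 bond rises to a double bond, and the sulfur of the product carries two doubly bound oxygens, the methyl group and C9. C4-C8 rises to a double bond and C9-C4 drops to a single bond. C8 is the terminal methylene carbon of the product, and C9 is the methylene carbon between C4 and S7. At the saddle point, the reacting atoms S7, O1, C8, C4 and C9 form a ring of five atoms. A solvent model enters by single points alone, on the geometries optimised in the gas phase; barriers are heights above the reactant at its lowest located minimum; all barriers rest on electronic energies from B3LYP-D3(BJ)/def2-SVP. This step's barrier stands at 36.2 kcal/mol in the gas phase and at 31.9 kcal/mol in a conductor-like polarizable continuum model of acetonitrile; that makes a shift of -4.3 kcal/mol. With 96 steps of this class counted, a median shift of -3.2 kcal/mol is found, and a span of -4.4 kcal/mol to -2.5 kcal/mol for eight of ten; this step, itself counted, lies within that span. Should a further step of the class come up, the estimate of the barrier in the conductor-like model of acetonitrile is the value in the gas phase less 3.2 kcal/mol; that estimate has a margin of 1.2 kcal/mol, the span's greatest distance from the median; what the margin covers is the shift's spread among the counted steps, not a model's error. Carried out on this step, the rule gives 36.2 kcal/mol less 3.2 kcal/mol, that is 33.0 kcal/mol, beside 31.9 kcal/mol computed in the conductor-like model of acetonitrile; the gap, 1.1 kcal/mol, lies inside the margin; had nothing been taken off, 4.3 kcal/mol would lie between the two.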